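In `CC(C)[C:9]([CH2:4][CH2:6][CH:2]=[CH2:1])=[CH2:5]>>CC(C)[C:9](=[CH2:4])[CH2:5][CH2:1][CH:2]=[CH2:6]`, C1-C5 forms and C6-C4 breaks. As drawn, from left to right, this step is a Cope rearrangement. The reactant `C=CCCC(=C)C(C)C` is an open-chain hydrocarbon diene, uncharged and free of heteroatoms. One double bond joins the methylene end C1 to C2, which carries one hydrogen. The other joins the methylene end C5 to C9. C2 is bonded to C6 and C9 to C4, and C6 and C4 are the two methylene groups of the chain that links the alkene units. C9 also bears an isopropyl group, attached through its unlabelled methine carbon and carrying two methyl groups. That group is the one substituent on the reacting atoms; C1, C2, C4, C5 and C6 carry hydrogens alone. No bond of the isopropyl group is among those that change. In the step, C1-C5 forms and joins the two methylene ends. C6-C4 breaks, which parts the chain between its two methylene groups. Four other bonds change order among the same atoms. C2-C6 rises to a double bond and C4-C9 rises to a double bond. C1-C2 drops to a single bond and C9-C5 drops to a single bond. The product `C=CCCC(=C)C(C)C` has its double bonds between C2 and C6 and between C4 and C9. C6 and C4 are now its methylene ends, and C5 and C1 are the methylene groups of its chain. C9 keeps the isopropyl group and stands between C4 and C5, with the double bond now on the side of C4. C2 keeps its hydrogen and stands between C1 and C6. Without labels the two sides are written alike, so only the labels tell the end atoms of the reactant from those of the product. At the saddle point the reacting atoms C1, C2, C6, C4, C9 and C5 form a ring of six atoms, in a chair shape. Counted from the minimum at the reactant end of the path, the energies are electronic, at B3LYP-D3(BJ)/def2-SVP in the gas phase; how far a bond has come is measured by the share made of its change in Wiberg bond order from end to end of the path. The step has a barrier of 33.2 kcal/mol and a reaction energy of +1.1 kcal/mol. At the saddle point C1-C5 measures 2.08 Å (bond order 0.48) and C6-C4 measures 2.07 Å (bond order 0.49). At the saddle point the two forming and breaking bonds have come 50% of their way on the mean; its class, 509 steps computed alike, has a median of 49%, with eight of ten from 47% to 53%: this step lies inside that span. Halved at the median of their reaction energies, -2.0 kcal/mol, these steps show a median of 48% at the saddle points of the half with the lower reaction energies and of 50% in the other half: in this class the bonds have come less far at the saddle points of the steps with the lower reaction energies; this step is of the half with the higher reaction energies. Beside two other classes computed alike, from the most downhill on, each with its median reaction energy and the median of how far the bonds have come at its saddle points: 222 steps of the kind a diimide reduction of an alkene: -71.4 kcal/mol, 21%; 195 steps of the kind a rearrangement of an isocyanide to a nitrile: -19.3 kcal/mol, 61%; this step's own class, 509 steps: -2.0 kcal/mol, 49%. Eight of ten or more of the steps of this step's class keep within 4 points of its median; allow for as much on a next step of the class; less far the lower that next step's reaction energy.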